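`C/[CH:3]=[CH:1]/C(=[OH+])[C:6](C(F)(F)F)=[CH2:4]`

A trifluoromethyl group sits on C6, a methyl group sits on C3, and a carbon bearing a protonated carbonyl oxygen stands between C1 and C6 in this reaction: `C/[CH:3]=[CH:1]/C(=[OH+])[C:6](C(F)(F)F)=[CH2:4]>>C[C@@H:3]1[CH2:4][C+:6](C(F)(F)F)C(O)=[CH:1]1`. The step drawn here, read from left to right, is a Nazarov cyclisation.

The reactant, `[CH2:4]=[C:6](C(=[OH+])/[CH:1]=[CH:3]/C)C(F)(F)F`, is an open chain with a formal positive charge on the oxygen. Two carbon-carbon double bonds flank the carbonyl carbon. One of them is C1-C3: C1 carries one hydrogen and is bonded to the carbonyl carbon, while C3 carries one hydrogen and the methyl group. The drawing places the methyl group and the carbonyl carbon trans across this double bond. The other is C4-C6: C4 is a methylene end, and C6 carries the trifluoromethyl group and is bonded to the carbonyl carbon. Read along the chain, the atoms run C3, C1, the carbonyl carbon, C6, C4, so C3 and C4 stand at the two ends of a five-carbon stretch.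

The C4-C3 bond forms. C1-C3 drops to a single bond, and C4-C6 drops to a single bond. The product, `C[C@H:3]1[CH:1]=C(O)[C+:6](C(F)(F)F)[CH2:4]1`, holds a new five-membered ring, closed by the C4-C3 bond. C3 is now a stereocentre that keeps its methyl group, the formal positive charge stands on C6, which keeps the trifluoromethyl group, and the oxygen is a hydroxyl group on a ring carbon double-bonded to C1.

On geometries from B3LYP-D3(BJ)/def2-SVP throughout: electronic energies in the gas phase, with barriers from the reactant at its lowest located minimum. 23.4 kcal/mol at B3LYP-D3(BJ)/def2-SVP, 21.6 kcal/mol at ωB97M-V/def2-TZVP: this step's barrier moves by -1.8 kcal/mol between the two. Over 73 steps of the class, computed alike, that change has a median of -1.3 kcal/mol; its middle eight tenths run from -3.7 kcal/mol to +0.2 kcal/mol: this step lies inside that span. Add the class's median to a barrier at B3LYP-D3(BJ)/def2-SVP: in eight of ten or more of these steps the sum lay within 2.4 kcal/mol of the barrier at ωB97M-V/def2-TZVP; on a next step of the class allow for as much. For this step too the sum came within the allowance: 22.1 kcal/mol, 0.5 kcal/mol from its barrier at ωB97M-V/def2-TZVP; with nothing added the two barriers lie 1.8 kcal/mol apart; this step is one of the 73 steps counted.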